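At the reactant end two molecules lie side by side as a complex, with every bond still as drawn. One is `C[C-:9]=[NH2+:3]`, whose central carbon C9 carries the formal negative charge, a methyl group and a double bond to the positively charged nitrogen N3. The other is `C=NNC[CH3:1]`, a chain that ends in an ethyl group on nitrogen; its terminal methyl carbon is C1, and H1 is one of the hydrogens on it. With labels the change is `C[C-:9]=[NH2+:3].C=NNC[CH3:1]>>C=NNC[CH2:1][CH:9](C)[NH2:3]`.

Reading the product `C=NNC[CH2:1][CH:9](C)[NH2:3]` against the two partners tells what has to happen. C1-H1 breaks. C9-H1 forms and C9-C1 forms, both at the same carbon, so C9 ends up placed between C1 and H1. C9-N3 drops to a single bond, and N3 finishes as a plain amino group. C9, C1 and H1 make up a three-membered ring at the transition state, while C9-N3 lies outside that ring.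

What remains open? Where along the path does the transition state lie? How far has each of the three ring bonds come there? How high is the climb? Is there one stage of bond change or several?

Two conventions are needed to follow the path. On the bond measures, the charges are IAO charges and the bond orders are of Wiberg's kind, in the IAO basis. On the energies, what follows is electronic energy at B3LYP-D3(BJ)/def2-SVP in the gas phase wherever nothing else is named, with each barrier counted from the complex of the two partners.

The place to start looking is the triangle of C9, C1 and H1 at the beginning of the stretch: at 2% of the stretch of the path in which the bonds change the electronic energy at B3LYP-D3(BJ)/def2-SVP in the gas phase is 14.6 kcal/mol above the complex of the two partners, with C9-H1 at 2.02 Å (bond order 0.05), C9-C1 at 2.83 Å (0.04), C1-H1 at 1.10 Å (0.90).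

Next comes the top of the path, and the same three distances are the ones to watch. In the calculation the transition state comes at 53% of the stretch of the path in which the bonds change. For the hydrogen's new bond set against the carbon-carbon bond, C9-H1 is further along than C9-C1 at the transition state. For the hydrogen's old bond, C1-H1 is further along than C9-C1 at the transition state. As to the character of the saddle point, judged by how far the bond changes have come, the transition state is late.

Each bond also has its own midpoint on the path. For the two bonds to the hydrogen, C1-H1 reaches half of its change at 46% of the stretch of the path in which the bonds change, and C9-H1 reaches half of its change at 46% of that stretch. For the bond between the carbons, C9-C1 reaches half of its change at 55% of that stretch. On the number of stages, along the path the bonds change in one stage.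

Now the height. The computed path tops out at a barrier of 36.9 kcal/mol in electronic energy above the complex of the two partners at B3LYP-D3(BJ)/def2-SVP in the gas phase. A single-point energy on the same geometries gives a barrier of 41.1 kcal/mol in electronic energy above the complex of the two partners at ωB97M-V/def2-TZVP//B3LYP-D3(BJ)/def2-SVP in the gas phase.

What is left is the product end, where the thing to check is how the triangle stands once the former H1 sits on C9: at 97% of the stretch of the path in which the bonds change the electronic energy at B3LYP-D3(BJ)/def2-SVP in the gas phase is 3.5 kcal/mol below the complex of the two partners, with C9-H1 at 1.10 Å (bond order 0.94), C9-C1 at 2.07 Å (0.81), C1-H1 at 2.48 Å (0.00).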